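In the nitrone `C=C/[CH:6]=[N+:4](/C)[O-:9]`, C6 carries one hydrogen and a vinyl group, which places a carbon-carbon double bond right next to a reacting atom. N4, double-bonded to C6, carries a methyl group and a formal positive charge, and O9, bonded to N4, carries the formal negative charge. The partner is dimethylcyanamide, `CN(C)[C:2]#[N:7]`. Its C2 is bonded on one side to an amine nitrogen with two methyl groups and on the other by a triple bond to N7, which has no further substituent. The two molecules join at both ends of the nitrone's three-atom unit. The carbon end of that unit, C6, takes the cyano nitrogen, and C6-N7 forms. The oxygen end, O9, takes the cyano carbon, and O9-C2 forms in the same step. C6-N4 drops to a single bond, and N7-C2 drops to a double bond. The product `C=C[C@H:6]1[N:4](C)[O:9][C:2](N(C)C)=[N:7]1` holds a new ring of five atoms: C6, N7, C2, O9 and N4. N4 and O9 are uncharged in it, C6 now bears N7, and C2 now bears O9.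

This reaction's class has a card (a summary in numbers, counted over reactions of one class), which rests on 32 reactions of our own computing; each is, as drawn, a 1,3-dipolar cycloaddition of a nitrone to a nitrile; these reactions all pair a nitrone with a cyanoformate ester, a carbamoyl cyanide, a sulfonyl cyanide or an N,N-disubstituted cyanamide. Electronic energies throughout, at ωB97M-V/def2-TZVP//B3LYP-D3(BJ)/def2-SVP in the gas phase; barriers are measured from the separated molecules. On the card the middle eight tenths of the barriers run from 3.2 kcal/mol to 12.9 kcal/mol, around a median of 7.8 kcal/mol. As an estimate for a member left out, the median of the others has a mean absolute error of 3.6 kcal/mol; for 19% of the members it lies within two kcal/mol. This reaction's own estimate, made without it, is 7.4 kcal/mol. This reaction's barrier from the calculation itself is 12.4 kcal/mol. That lies inside the span of the card's middle eight tenths. The estimate is 5.0 kcal/mol too low; this miss is larger than the card's mean error, 3.6 kcal/mol. At the saddle point, C6-N7: between 1.98 Å and 2.14 Å in eight of ten of the card's reactions, 2.06 Å by the card's estimate, 2.07 Å in the calculation; O9-C2: between 1.76 Å and 1.98 Å in eight of ten of the card's reactions, 1.82 Å by the card's estimate, 1.92 Å in the calculation.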